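`c1coc([C@H:9]2[C@H:10]3[CH:1]=[CH:6][C@H:3]([CH:7]=[CH:2]3)[CH2:4]2)c1`

Notes to self. The one position that changes here is C9, and the groups tried on it are 2-furyl, cyclobutyl, oxazol-2-yl and 3-furyl.

The worked drawing is the 2-furyl case: `c1coc([C@H:9]2[C@H:10]3[CH:1]=[CH:6][C@H:3]([CH:7]=[CH:2]3)[CH2:4]2)c1>>[cH:6]1[cH:1][cH:10][cH:2][cH:7][cH:3]1.c1coc([CH:9]=[CH2:4])c1`. The other three reactants are `C1=C[C@H]2C=C[C@@H]1C[C@@H]2C1CCC1`, `c1coc([C@@H]2C[C@H]3C=C[C@@H]2C=C3)n1` and `c1cc([C@H]2C[C@H]3C=C[C@@H]2C=C3)co1`, drawn unlabelled, though their reacting atoms go by the same labels in these notes.

What all four share: one bicycle with C10 and C3 as bridgeheads and three two-carbon bridges between them. C1 and C6 make one bridge, with a double bond. C2 and C7 make a second, also with a double bond. C9 and C4 make the third, saturated one. Any two bridges and the bridgeheads form a six-membered ring.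

Two bonds break, C10-C9 and C3-C4, and the saturated bridge leaves as a unit. No new connection between atoms appears. C4-C9 rises to a double bond. The ring C10, C1, C6, C3, C7, C2 is already there in the reactant and leaves as benzene.

Where does the varied group sit relative to all this? Directly on C9, one end of the breaking C10-C9 bond and one end of the new alkene. C4, the other end of that alkene, carries hydrogens alone.

Grouping by the drawings: 2-furyl, 3-furyl and oxazol-2-yl are five-membered rings with two double bonds and a ring oxygen, each attached through a ring carbon. Cyclobutyl is a saturated four-membered ring and stands by itself. Inside the first group the attachment differs. In 2-furyl the carbon on C9 has the ring oxygen as a neighbour. In oxazol-2-yl that carbon sits between the ring oxygen and the ring nitrogen. In 3-furyl it has two ring carbons as neighbours.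

Open questions: how high is the barrier for each group? How far have the two breaking bonds got at the transition state? Which other quantity moves along with the barrier?

Now the climb itself: energies are given in electronic energy at ωB97M-V/def2-TZVP//B3LYP-D3(BJ)/def2-SVP in the gas phase, unless something else is named, and a barrier is counted from the reactant at its lowest located minimum. Start with the saturated ring against the first of the five-membered rings: the barrier in electronic energy above the reactant at its lowest located minimum at ωB97M-V/def2-TZVP//B3LYP-D3(BJ)/def2-SVP in the gas phase for the cyclobutyl member, 34.7 kcal/mol, is higher than that for the 2-furyl member, 32.4 kcal/mol. Then the other pair: the barrier in electronic energy above the reactant at its lowest located minimum at ωB97M-V/def2-TZVP//B3LYP-D3(BJ)/def2-SVP in the gas phase for the oxazol-2-yl member, 31.7 kcal/mol, is lower than that for the 3-furyl member, 33.0 kcal/mol. Across the four, the calculation gives a range of 3.0 kcal/mol between the lowest and the highest value of the barrier in electronic energy above the reactant at its lowest located minimum at ωB97M-V/def2-TZVP//B3LYP-D3(BJ)/def2-SVP in the gas phase in the series. Computed alongside is a range of 4.6 kcal/mol between the lowest and the highest value of the barrier in electronic energy above the reactant at its lowest located minimum at B3LYP-D3(BJ)/def2-SVP in the gas phase in the series.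

What about the energy of the whole change, benzene plus alkene against the bicycle? In the calculation, in rising order of the reaction energy in electronic energy between the separate, relaxed molecules of the two sides at ωB97M-V/def2-TZVP//B3LYP-D3(BJ)/def2-SVP in the gas phase: the 2-furyl member, -3.7 kcal/mol, and the 3-furyl member, -3.5 kcal/mol, about the same; the oxazol-2-yl member, -2.1 kcal/mol; the cyclobutyl member, -0.9 kcal/mol.

Now the saddle point. Note for later: by bond order is meant the Wiberg bond order in the IAO basis, by charge the IAO charge, at B3LYP-D3(BJ)/def2-SVP. The calculation finds that the transition state is central in all four members.

How far have C10-C9 and C3-C4 got there? By the calculation, C10-C9 stands at 62% of its change in bond order at the transition state of the 2-furyl member, and C3-C4 stands at 39% of its change in bond order. C10-C9 is further along than C3-C4 at the transition state of the 2-furyl member. Next, C10-C9 stands at 60% of its change in bond order at the transition state of the oxazol-2-yl member, and C3-C4 stands at 40% of its change in bond order. At the transition state of the oxazol-2-yl member, C10-C9 is further along than C3-C4. In the optimised structures, C10-C9 stands at 57% of its change in bond order at the transition state of the 3-furyl member, and C3-C4 stands at 42% of its change in bond order. Then, C10-C9 stands at 52% of its change in bond order at the transition state of the cyclobutyl member, and C3-C4 stands at 47% of its change in bond order.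

And the length of the breaking bond on C9? On the computed geometries, in rising order of the length of C10-C9 at the transition state: the cyclobutyl member, 2.15 Å; the 3-furyl member, 2.22 Å; the oxazol-2-yl member, 2.27 Å; the 2-furyl member, 2.31 Å.

Does the C10-C9 distance go along with the barrier?

Among the four members, in every pair that differs in both, except 2-furyl against oxazol-2-yl, the lower barrier in electronic energy above the reactant at its lowest located minimum at ωB97M-V/def2-TZVP//B3LYP-D3(BJ)/def2-SVP in the gas phase goes with the longer C10-C9 distance at the transition state.

Now the charge on C9, member by member. The optimised saddle points carry a charge of -0.15 e on C9 at the transition state of the 2-furyl member and a charge of -0.17 e on C9 at the transition state of the oxazol-2-yl member. The remaining two carry a charge of -0.13 e on C9 at the transition state of the 3-furyl member and a charge of -0.12 e on C9 at the transition state of the cyclobutyl member.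

Does the charge on C9 go along with the barrier?

Among the four members, in every pair that differs in both, the lower barrier in electronic energy above the reactant at its lowest located minimum at ωB97M-V/def2-TZVP//B3LYP-D3(BJ)/def2-SVP in the gas phase goes with the more negative charge on C9 at the transition state; in one further pair the barrier differs though that charge does not.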